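`CC(=O)/[CH:2]=[N+:4](/C)[O-:3].C/[CH:1]=[CH:9]/CC#N`

Two molecules are drawn. In the first, C2 carries an acetyl group and is double-bonded to N4; N4 bears a methyl group and a formal positive charge, and O3, bonded to N4, bears the formal negative charge. In the second, C1 carries a methyl group, C9 carries a methylene group linked to a cyano group, and C1 and C9 are joined by a double bond. The reaction as drawn is `CC(=O)/[CH:2]=[N+:4](/C)[O-:3].C/[CH:1]=[CH:9]/CC#N>>CC(=O)[C@H:2]1[N:4](C)[O:3][C@@H:9](CC#N)[C@@H:1]1C`. The step drawn here, read from left to right, is a 1,3-dipolar cycloaddition of a nitrone to an alkene. C2-C1 forms and O3-C9 forms, and these two new bonds close a ring of five atoms: C2, N4, O3, C9 and C1. C2-N4 drops to a single bond, and so does C1-C9. The transition state of the calculation is endo, with the carbonyl of the acetyl group s-trans to the reacting C2-N4 double bond.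

How high is the barrier of this step? Does it stay one number when the kind of energy changes, and in which direction does each change go? Where does the path end?

The setting, unless another is named: electronic energy, ωB97M-V/def2-TZVP//B3LYP-D3(BJ)/def2-SVP, the gas phase, with a barrier measured from the separated molecules. The bare electronic energy gives the step a 15.1 kcal/mol barrier at ωB97M-V/def2-TZVP//B3LYP-D3(BJ)/def2-SVP in the gas phase, in electronic energy, above the separated molecules. The next term in the sequence is zero-point energy. Zero-point energy is the vibrational energy that every molecule retains at absolute zero. With this term the step has a 16.1 kcal/mol barrier at ωB97M-V/def2-TZVP//B3LYP-D3(BJ)/def2-SVP in the gas phase, in electronic energy with zero-point energy, above the separated molecules. Going from electronic energy to electronic energy with zero-point energy at B3LYP-D3(BJ)/def2-SVP in the gas phase moves the barrier, counted from the separated molecules, by 1.0 kcal/mol: the two values count as about the same. Enthalpy is the next kind of energy, and the calculation assigns the step a 15.7 kcal/mol barrier at ωB97M-V/def2-TZVP//B3LYP-D3(BJ)/def2-SVP in the gas phase, in enthalpy, above the separated molecules. Going from electronic energy to enthalpy at B3LYP-D3(BJ)/def2-SVP in the gas phase moves the barrier, counted from the separated molecules, by 0.6 kcal/mol: the two values count as about the same.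

The free energy comes next. In its harmonic form the step has a 28.7 kcal/mol barrier at ωB97M-V/def2-TZVP//B3LYP-D3(BJ)/def2-SVP in the gas phase, in free energy (harmonic, 1 atm), above the separated molecules. Going from electronic energy to free energy (harmonic, 1 atm) at B3LYP-D3(BJ)/def2-SVP in the gas phase raises the barrier, counted from the separated molecules, by 13.6 kcal/mol. The treatment of the low modes is the following choice, and it gives a 29.8 kcal/mol barrier at ωB97M-V/def2-TZVP//B3LYP-D3(BJ)/def2-SVP in the gas phase, in free energy (low modes after Grimme, 1 atm), above the separated molecules. Going from electronic energy to free energy (low modes after Grimme, 1 atm) at B3LYP-D3(BJ)/def2-SVP in the gas phase raises the barrier, counted from the separated molecules, by 14.7 kcal/mol.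

The standard state remains. For the harmonic treatment, the change of standard state gives a 26.9 kcal/mol barrier at ωB97M-V/def2-TZVP//B3LYP-D3(BJ)/def2-SVP in the gas phase, in free energy (harmonic, 1 M), above the separated molecules. Going from electronic energy to free energy (harmonic, 1 M) at B3LYP-D3(BJ)/def2-SVP in the gas phase raises the barrier, counted from the separated molecules, by 11.8 kcal/mol. For the treatment of the low modes, the same change gives a 27.9 kcal/mol barrier at ωB97M-V/def2-TZVP//B3LYP-D3(BJ)/def2-SVP in the gas phase, in free energy (low modes after Grimme, 1 M), above the separated molecules. Going from electronic energy to free energy (low modes after Grimme, 1 M) at B3LYP-D3(BJ)/def2-SVP in the gas phase raises the barrier, counted from the separated molecules, by 12.8 kcal/mol.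

The path leads on to the ring of the product. The step has a -29.3 kcal/mol reaction energy at ωB97M-V/def2-TZVP//B3LYP-D3(BJ)/def2-SVP in the gas phase, in electronic energy, between the minima at the two ends of the path. It also has a -21.6 kcal/mol reaction energy at B3LYP-D3(BJ)/def2-SVP in the gas phase, in electronic energy, between the minima at the two ends of the path.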